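`[H]/N=[C:8](/[N:1]=[CH:2]\C)[N:9](C)N`

What happens to the atoms in this step, and how high is its barrier?

The bonds of this step change in a ring of four reacting atoms at the saddle point: N9, C8, N1 and C2. The reaction as drawn is `[H]/N=[C:8](/[N:1]=[CH:2]\C)[N:9](C)N>>C[CH:2]([N:1]=[C:8]=N)[N:9](C)N`.

In this step, as in every member of its class, a carbon-nitrogen bond forms, a carbon-nitrogen bond breaks, a carbon-nitrogen single bond becomes a double bond and a carbon-nitrogen double bond becomes a single bond; the members are steps that start from one molecule, all from a public data set and recomputed here. Membership goes by the changing bonds and by which of them share an atom, not by what else the molecule bears; the largest member has 10 non-hydrogen atoms.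

Let us read the reactant atom by atom. It is an open chain with no formal charge. C8 carries three nitrogens: an imino nitrogen with one hydrogen, joined by a double bond, then N1 and N9, each joined by a single bond. Besides C8, N9 bears a methyl group and an amino group. N1 is joined by a double bond to C2, and C2 bears one hydrogen and a methyl group.

Now the changes. The N9-C8 bond breaks, and the new N9-C2 bond forms. C2-N1 drops to a single bond, and C8-N1 rises to a double bond.

The product carries a new carbodiimide unit: C8 now has a double bond to N1, a double bond to the imino nitrogen, and no other neighbour. C2 now has four single bonds, to N1, N9, its methyl group and its hydrogen.

In this class one molecule passes through the saddle point; its barriers here are measured from the minimum at the reactant end of the path, at B3LYP-D3(BJ)/def2-SVP, gas phase, on that level's own geometries and harmonic frequencies. At absolute zero the vibrations still hold energy, the zero-point energy; its change up to the saddle point corrects the electronic barrier. This step's barrier is 48.4 kcal/mol in electronic energy and 47.2 kcal/mol with zero-point energy: a correction of -1.2 kcal/mol. Four in five of 99 counted steps of the class show a correction from -2.5 kcal/mol to -0.8 kcal/mol, median -1.6 kcal/mol; this step's correction lies inside that range. The rule to carry over: electronic barrier less 1.6 kcal/mol gives the barrier with zero-point energy, within 0.9 kcal/mol for at least four in five counted steps. What the median correction gives here, 46.8 kcal/mol, misses the computed 47.2 kcal/mol by 0.4 kcal/mol: inside the margin.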